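How far does the barrier of this one step differ from level to level of theory when the structures stay the same?

Let us begin with the drawing and read it slowly: `C/[CH:1]=[CH:3]\[CH:9]=[CH2:4].C1COC([CH:6]=[O:5])O1>>C[C@@H:1]1[CH:3]=[CH:9][CH2:4][O:5][C@H:6]1C1OCCO1`. On the left stands a chain of four carbons with two double bonds, C1-C3 and C9-C4. A methyl group sits on C1, whereas C4 is a bare methylene end. The second molecule has a carbonyl group, C6-O5, and C6 also carries a hydrogen and a five-membered ring with two oxygen atoms in it. Two bonds form, C1-C6 and C4-O5. C1-C3 drops to a single bond, C9-C4 drops to a single bond, and C6-O5 drops to a single bond. C3-C9 rises to a double bond. On the right, the methyl group is still on C1 and the five-membered ring is still on C6, and those two carbons are now bonded to each other.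

As drawn, from left to right, this step is a hetero-Diels-Alder reaction of a diene with a heterodienophile.

At the saddle point the reacting atoms form a ring of six atoms, and its shape is endo. That saddle point and the minima on both sides were optimised at B3LYP-D3(BJ)/def2-SVP, and every other level is a single point on those geometries. So what does the barrier do at PBE0-D3(BJ)/def2-SVP? And what does it do at PBE0-D3(BJ)/def2-TZVP?

Unless something else is named, barriers are counted from the separated molecules and given in electronic energy, in the gas phase, at B3LYP-D3(BJ)/def2-SVP.

The second level keeps the basis set of the geometry's own level and swaps the functional: from B3LYP-D3(BJ)/def2-SVP to PBE0-D3(BJ)/def2-SVP//B3LYP-D3(BJ)/def2-SVP the barrier, counted from the separated molecules, falls by 1.9 kcal/mol; both barriers are in electronic energy in the gas phase. The third level differs from the geometry's own in both functional and basis set: from B3LYP-D3(BJ)/def2-SVP to PBE0-D3(BJ)/def2-TZVP//B3LYP-D3(BJ)/def2-SVP the barrier, counted from the separated molecules, rises by 2.0 kcal/mol; both barriers are in electronic energy in the gas phase.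

What, then, are the barriers themselves? Level after level on the same structures (the saddle point and the minima on both sides, from B3LYP-D3(BJ)/def2-SVP), the barrier in electronic energy above the separated molecules in the gas phase reads 18.5 kcal/mol at B3LYP-D3(BJ)/def2-SVP, 16.6 kcal/mol at PBE0-D3(BJ)/def2-SVP and 20.5 kcal/mol at PBE0-D3(BJ)/def2-TZVP.

Now the two ends of the step, the molecules on the left against the molecule on the right. The calculation arrives at a -31.0 kcal/mol reaction energy at B3LYP-D3(BJ)/def2-SVP in the gas phase, in electronic energy, between the separate, relaxed molecules of the two sides. Next comes a -39.4 kcal/mol reaction energy at PBE0-D3(BJ)/def2-SVP//B3LYP-D3(BJ)/def2-SVP in the gas phase, in electronic energy, between the separate, relaxed molecules of the two sides. The third entry is a -33.2 kcal/mol reaction energy at PBE0-D3(BJ)/def2-TZVP//B3LYP-D3(BJ)/def2-SVP in the gas phase, in electronic energy, between the separate, relaxed molecules of the two sides.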